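Student: In `C/[N:8]=[C:9](\C)[CH-:4][N+:6]#[C:7]c1ccccc1F>>C[n:8]1[c:9](C)[cH:4][n:6][c:7]1-c1ccccc1F`, which bonds have to be made and which have to be broken?

Tutor: One bond has to be made, C7-N8, and none has to be broken. As drawn, from left to right, this step is a ring closure of a C-imidoyl nitrile ylide to an imidazole. The reactant is an open chain with two formal charges. C4 carries the negative charge and one hydrogen, and N6 carries the positive charge. N6 is joined to C4 by a single bond and to C7 by a triple bond. C7 bears a phenyl ring with a fluorine on the ring carbon next to the point of attachment. C4 is also bonded to C9, which carries a methyl group and is double-bonded to N8, and N8 bears a methyl group of its own. The new bond joins the chain's two ends, N8 and C7, and closes a five-membered ring of N8, C9, C4, N6 and C7. The product is a neutral imidazole, drawn with no formal charge. In it, N8 is bonded to three carbons: its methyl carbon, C9 and C7. Written with alternating ring bonds, C9-N8 drops to a single bond, C4-C9 rises to a double bond, and C7-N6 drops to a double bond.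

Reaction energies are differences between the reactant and the product, each at its lowest located minimum; electronic energies in the gas phase are used throughout; both levels are run on one set of geometries, from B3LYP-D3(BJ)/def2-SVP. This step's reaction energy is -61.3 kcal/mol at B3LYP-D3(BJ)/def2-SVP and -67.4 kcal/mol at ωB97M-V/def2-TZVP: the reaction energy shifts by -6.1 kcal/mol. In this class, with 43 steps counted, shifts run from -7.4 kcal/mol to -6.0 kcal/mol in eight cases of ten, with a median of -6.6 kcal/mol; this step is among those counted and lies inside that span. For a further step in this class, its reaction energy at B3LYP-D3(BJ)/def2-SVP less 6.6 kcal/mol stands for the one at ωB97M-V/def2-TZVP, with a margin of 0.8 kcal/mol (how far the span above reaches from its median); that margin is on the change of level alone. Worked on this step, -61.3 kcal/mol less 6.6 kcal/mol makes -67.9 kcal/mol; at ωB97M-V/def2-TZVP the calculation gives -67.4 kcal/mol; the difference, 0.5 kcal/mol, is inside the margin.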